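`CC(C)[C@:2](c1cccnc1)([C:1](=[O:5])[O-:9])[N+:7](=O)[O-:8]`

Let us start with the carbon at the centre of this case, C2, a stereocentre as drawn. It carries four groups: an isopropyl group, a pyridine ring, a carboxylate whose carbon is C1, and a nitro group whose nitrogen is N7. The ring has six atoms, one of them nitrogen, and it is joined through a carbon one atom removed from that nitrogen. Now look at the oxygens. On C1 you have O5, drawn with a double bond, and O9, drawn with a single bond and the negative charge. On N7 you have O8, drawn with a single bond and a negative charge, and a second oxygen drawn with a double bond.

Here is the reaction as drawn, with labels on the reacting atoms: `CC(C)[C@:2](c1cccnc1)([C:1](=[O:5])[O-:9])[N+:7](=O)[O-:8]>>CC(C)[C:2](c1cccnc1)=[N+:7]([O-])[O-:8].[C:1](=[O:5])=[O:9]`. The step drawn here, read from left to right, is a loss of carbon dioxide from a nitroacetate anion.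

Read the changes off the two sides. C1-C2 breaks. O9-C1 rises to a double bond, and C1 leaves with O5 and O9 as carbon dioxide. C2-N7 rises to a double bond. C2 then has three neighbours: the isopropyl carbon, the ring carbon and N7. On the right, N7 keeps its positive charge and carries two negatively charged oxygens, O8 among them.

To follow this along the path, you need two conventions. For the energies, the level is B3LYP-D3(BJ)/ma-def2-SVP (with p functions on hydrogen) in a conductor-like polarizable continuum model of water, the energies are given in electronic energy and a barrier is counted from the minimum at the reactant end of the path, unless something else is named; the geometries were optimised in that medium too. For the bonds, bond orders are Wiberg bond orders in the IAO basis and charges are IAO charges. Along the path the bonds change in one stage.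

Put your eye on C1-C2. At which point of the path has it reached half of its change? C1-C2 reaches half of its change at 46% of the stretch of the path in which the bonds change. Stay with the same bond, C1-C2, for the next point. Once 49% of the stretch of the path in which the bonds change lies behind, the electronic energy at B3LYP-D3(BJ)/ma-def2-SVP (with p functions on hydrogen) in a conductor-like polarizable continuum model of water has come to 8.9 kcal/mol above the minimum at the reactant end of the path; C1-C2 measures 2.12 Å (bond order 0.38).

Where does the transition state lie? 62% of the stretch of the path in which the bonds change lies before the transition state. And how far has the bond change come there? Judged by how far the bond change has come at the transition state, 70% (under 40% early, over 60% late), the transition state is late; the per cent of the stretch says where it lies on the way, which is another measure. How high is the barrier? The climb comes out as a 9.4 kcal/mol barrier at B3LYP-D3(BJ)/ma-def2-SVP (with p functions on hydrogen) in a conductor-like polarizable continuum model of water, in electronic energy, above the minimum at the reactant end of the path. Beside it stands a 13.7 kcal/mol barrier at ωB97M-V/def2-TZVP//B3LYP-D3(BJ)/ma-def2-SVP (with p functions on hydrogen) in a conductor-like polarizable continuum model of water, in electronic energy, above the minimum at the reactant end of the path.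

Now go on past the transition state. The bond to look at is again C1-C2, the link between the departing carbon and C2. Once 75% of the stretch of the path in which the bonds change lies behind, the electronic energy at B3LYP-D3(BJ)/ma-def2-SVP (with p functions on hydrogen) in a conductor-like polarizable continuum model of water has come to 8.9 kcal/mol above the minimum at the reactant end of the path; C1-C2 measures 2.42 Å (bond order 0.14). At 75% of that stretch the path is not yet at its end: the energy there lies 5.4 kcal/mol above the minimum at the product end of the path. The calculation gives a 3.5 kcal/mol reaction energy at B3LYP-D3(BJ)/ma-def2-SVP (with p functions on hydrogen) in a conductor-like polarizable continuum model of water, in electronic energy, between the minima at the two ends of the path.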